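Question: what does the step `C/[N:3]=[CH:1]\C.O[CH2:9][CH3:2]>>O[CH:9]=[CH2:2].C[NH:3][CH2:1]C` do at its reacting atoms, and how far apart do its barriers lie between two kinds of calculation? In the imine `C/[CH:1]=[N:3]\C`, N3 carries a methyl group and C1 carries a methyl group and one hydrogen, with a double bond between C1 and N3; in ethanol `[CH3:2][CH2:9]O`, C9 carries the hydroxyl group and two hydrogens, H9 among them, and C2 is the carbon of the methyl group, with H2 among its three hydrogens. In this step a carbon-hydrogen bond forms, a hydrogen-nitrogen bond forms, two carbon-hydrogen bonds break, a carbon-carbon single bond becomes a double bond and a carbon-nitrogen double bond becomes a single bond; the steps of its class, steps that start from two molecules, taken from a public data set and computed anew, all share this pattern of bonds between the same elements. In the steps of one class the same bonds change and the same ones share an atom; the members have at most 9 non-hydrogen atoms. C9-H9 breaks and H9-C1 forms, which carries H9 from the alcohol carbon to the imine carbon. C2-H2 breaks and H2-N3 forms, which carries H2 from the methyl carbon to the imine nitrogen. C9-C2 rises to a double bond, and C1-N3 drops to a single bond. At the saddle point the reacting atoms form a ring of six atoms: C9, H9, C1, N3, H2 and C2. The products are the enol `[CH2:2]=[CH:9]O`, with C9 bearing the hydroxyl group and one hydrogen and C2 a methylene end, and the amine `C[CH2:1][NH:3]C`, with N3 now bearing the former H2 and C1 bearing the former H9. Gas phase, electronic energies, barriers from the separated molecules; the geometries come from B3LYP-D3(BJ)/def2-SVP. 48.1 kcal/mol at B3LYP/def2-SVP, 42.2 kcal/mol at B3LYP-D3(BJ)/def2-SVP: this step's barrier moves by -5.9 kcal/mol between the two. For that change the class's median is -5.8 kcal/mol over 54 steps computed alike; eight of ten lie between -6.6 kcal/mol and -4.8 kcal/mol; this step lies inside that span. In eight of ten or more of these steps the class's median, added to the barrier at B3LYP/def2-SVP, gave the barrier at B3LYP-D3(BJ)/def2-SVP to within 1.0 kcal/mol: on a next step of the class computed alike allow for that much. With nothing added this step's barriers at B3LYP/def2-SVP and at B3LYP-D3(BJ)/def2-SVP lie 5.9 kcal/mol apart; the sum with the median, 42.3 kcal/mol, is 0.1 kcal/mol off, within the allowance. This step belongs to the 54 steps counted.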